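Which bonds have to be made and which broken in `CC[C:8](CC(F)F)([CH2:4]C)[S@:5](C)=[O:3]>>CC/[C:8](CC(F)F)=[CH:4]/C.C[S:5][OH:3]`?

As drawn, from left to right, this step is a sulfoxide syn elimination.

One bond is new on the product side: H4-O3 forms. Two bonds are lost: H4-C4 breaks and C8-S5 breaks. C4-C8, drawn single on the left, rises to a double bond on the right. The sulfur-oxygen bond is drawn double on the left and single on the right.

What is the molecule on the left? It is the sulfoxide `CC[C:8]([CH2:4]C)(CC(F)F)[S@:5](C)=[O:3]`, with a methyl group on S5 and a stereocentre drawn at S5. C8 carries no hydrogen. Beside C4 and S5 it bears an ethyl group and a difluoroethyl group, whose two fluorines stand on the terminal carbon. C4 is the methylene carbon of a second ethyl group, and H4 is one of its two hydrogens.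

What stands on the right? There are two molecules. One is the alkene `C/[CH:4]=[C:8](/CC)CC(F)F`, whose alkene carbons are C4 and C8. As drawn, the methyl group on C4 stands trans to the ethyl group on C8. The other is the sulfenic acid `C[S:5][OH:3]`, with the former H4 on O3; S5 is no stereocentre there.

Both reaction energies are differences between the separate, relaxed molecules of the two sides, product side less reactant side; the geometries, the harmonic frequencies and the energies all come from one level, B3LYP-D3(BJ)/def2-SVP in the gas phase; throughout this class one molecule becomes two. For this step the calculation gives a reaction energy of 9.8 kcal/mol in electronic energy and of 6.9 kcal/mol with zero-point energy: its correction is -2.9 kcal/mol. Zero-point energy is what vibrations hold even at absolute zero, and the correction is its change from the reactant side to the product side; where one molecule splits, some of its vibrations turn into translation and rotation of the two parts, which takes from the product side's zero-point energy. Taking every class together, over 8,900 computed steps in which one molecule becomes two, none larger than 27 non-hydrogen atoms, the median of the corrections is -3.7 kcal/mol and four in five fall between -5.0 kcal/mol and -2.4 kcal/mol; without a class to go by, the rule by the count of molecules gives the estimate: the electronic reaction energy less 3.7 kcal/mol, with a margin of 1.3 kcal/mol. Within the class, over 127 counted steps, the correction has its median at -2.9 kcal/mol; -3.2 kcal/mol to -2.5 kcal/mol holds four of five; this step's own correction lies inside that range. On a further step of the class the estimate of the reaction energy with zero-point energy is its electronic reaction energy less 2.9 kcal/mol, with a margin of 0.4 kcal/mol, that range's farthest reach from its median, which covers at least four in five of the counted steps; neither margin says how accurate a reaction energy is at this level: each measures the spread of the correction. On this step, by the count of molecules alone, 9.8 kcal/mol less 3.7 kcal/mol gives 6.1 kcal/mol, which lies 0.8 kcal/mol from the computed 6.9 kcal/mol: inside the count's margin of 1.3 kcal/mol. The class's rule on this step: 9.8 kcal/mol less 2.9 kcal/mol gives 6.9 kcal/mol, which is the computed value to the tenth; on this step the class's rule is the closer of the two.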